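`[F:1][C:8]([F:12])([c:3]1[c:7]([c:10]([NH:11]C(=O)Cn2c3c(cccc3)nc2C(C)C)n(n1)C)-[c:5]1[c:9]([F:6])cc(c[cH:4]1)Cl)F`

Start with the rings: a fully substituted pyrazole and a phenyl ring bearing chlorine and fluorine, joined by the single bond C7-C5, while a benzimidazole with an isopropyl group hangs from the amide on C10. Here is the molecule: `[F:1][C:8]([F:12])([c:3]1[c:7]([c:10]([NH:11]C(=O)Cn2c3c(cccc3)nc2C(C)C)n(n1)C)-[c:5]1[c:9]([F:6])cc(c[cH:4]1)Cl)F`

The part that moves is the phenyl ring, about C7-C5, and your question was this: what does that turn cost? What happens here is a biaryl-type turn through the plane. Next to the axis, C9 bears a fluorine, C4 bears a hydrogen, C10 bears a nitrogen substituent and C3 bears a trifluoromethyl group. The source of coordinates and energies is the neural network potential OrbMol v2.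

A forecaster who saw only the drawing and the motion reasoned that the ortho groups could not all fit near the plane, so the rings had to start well twisted, though the splayed bonds of the pyrazole eased matters enough to keep them short of perpendicular. The forecaster judged the worst contact in the flat form to be F6 pushed into the trifluoromethyl fluorines, both a steric clash and a repulsion between negative lone pairs. At the other end, the forecaster saw H4 meeting the amide nitrogen, a moderate contact that the amide could relieve by twisting out of the pyrazole plane. Rotation of the trifluoromethyl group, bending of the rings and stretching of C7-C5 were counted on to absorb part of the strain. The forecaster also reasoned that the wide geometry of the pyrazole kept the cost well below that of crowded biphenyls, and that regained conjugation helped only slightly. The forecast was therefore a moderate barrier, set mainly by fluorine pressing against trifluoromethyl.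

At the saddle point C10 faces C4 and C3 faces C9. At the saddle point the torsion C10-C7-C5-C9 comes to -179°. The twist of one ring against the other reads 1° at the saddle, against about 60° in the first minimum and about 55° in the second minimum. For the twist at the start the guess came to 62°, about 2° too wide. Where C10 passes C4, the nearest approach is H11···H4 at 1.99 Å. Where C3 passes C9, F12···F6 closes to 2.50 Å in the transition structure. C7-C5 is 1.47 Å in the first minimum, 1.49 Å in the transition state and 1.47 Å in the second minimum. The angle C10-C7-C5 reads 124° in the transition state, against 125° in the first minimum and 124° in the second minimum. The group joined through C3-C8 turns as well. The torsion C7-C3-C8-F1 is 58° at the saddle.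

The measure is gas-phase electronic energy, from the starting minimum. The turn costs a barrier of 12.1 kcal/mol. The path was traced from one initial conformer. On the barrier the forecaster gave 15.0 kcal/mol, which is 2.9 kcal/mol too high. The potential was trained to match ωB97M-V with def2-TZVPD. End minus start is 0.6 kcal/mol, too little to call one the lower. The passage with C10 facing C9 was not computed.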